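`N#C[C:6]1=[CH:3]CCCC1.FC(F)(F)[C:5](=[O:10])[O:4][OH:2]`

Start with what sits on the double bond. C6 carries the cyano group and C3 carries one hydrogen, and both belong to the ring of the alkene. In the peracid the trifluoromethyl group sits on C5, next to the carbonyl oxygen O10 and to O4, which is joined to O2, and O2 holds H2. The reaction as drawn is `N#C[C:6]1=[CH:3]CCCC1.FC(F)(F)[C:5](=[O:10])[O:4][OH:2]>>N#C[C@:6]12CCCC[C@H:3]1[O:2]2.FC(F)(F)[C:5]([OH:10])=[O:4]`. As drawn, from left to right, this step is an epoxidation of an alkene by a peracid (the Prilezhaev reaction).

Reading across the arrow, O2 leaves O4 and ends up on both ring carbons, so C6-O2 and C3-O2 form and O2-O4 breaks. H2 leaves O2 and lands on O10, so O2-H2 breaks and H2-O10 forms. C6-C3 drops to a single bond, C5-O10 drops to a single bond, and O4-C5 rises to a double bond.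

From these structures the forecaster reasoned that the cyano group on C6 would draw electron density from that carbon, so attack should develop mainly at C3. The forecaster expected C3-O2 to change earliest, with O2-O4 breaking after it. It reasoned that the cyano group would raise the barrier by making the alkene a poor partner for an electrophilic oxygen. It reasoned that the trifluoromethyl group would lower the barrier by making the peracid a strong electrophile. The forecaster expected these two effects to balance. Because the alkene would be short of electrons, the transition state should be displaced toward the product, and the forecaster judged it central. It pictured a single transition state and no intermediate, so the path would run in one stage.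

Now to the calculation, where energies are given in electronic energy at B3LYP-D3(BJ)/def2-SVP in the gas phase and a barrier is counted from the complex of the two partners, unless something else is named. Charges are IAO charges and bond orders are Wiberg bond orders in the IAO basis. O2 is the atom to watch: it appears in four of the bonds that change. At 25% of the stretch of the path in which the bonds change, the electronic energy at B3LYP-D3(BJ)/def2-SVP in the gas phase is 16.3 kcal/mol above the complex of the two partners, with C6-O2 at 2.25 Å (bond order 0.16), C3-O2 at 2.14 Å (0.21), H2-O10 at 1.73 Å (0.11), O2-H2 at 1.00 Å (0.75), O2-O4 at 1.73 Å (0.64).

Where does the transition state lie? The transition state comes at 36% of the stretch of the path in which the bonds change. The blind forecast that the transition state would be central does not hold: at the transition state the several forming and breaking bonds stand, on average, at 26% of their change in bond order; under 40% counts as early and over 60% as late, so it is early; the per cent of the stretch measures something else, the place on the way.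

How high is the climb? The calculation gives a 26.8 kcal/mol barrier at ωB97M-V/def2-TZVP//B3LYP-D3(BJ)/def2-SVP in the gas phase, in electronic energy, above the complex of the two partners. The path's own profile has a 17.3 kcal/mol barrier at B3LYP-D3(BJ)/def2-SVP in the gas phase, in electronic energy, above the complex of the two partners. The blind forecast of 14.0 kcal/mol for the barrier in electronic energy above the complex of the two partners at B3LYP-D3(BJ)/def2-SVP in the gas phase lies 3.3 kcal/mol under the calculated value.

Do the bonds change together or one after the other? Along the path O2-O4 changes before O2-H2, and along the path O2-H2 and H2-O10 change together. The blind forecast that C3-O2 would change before O2-O4 along the path has the numbers leaning against it: the bond orders given above put O2-O4 ahead, though not by enough on every measure for a firm call. On the overall shape of the path, the forecast that the path would run in one stage holds: along the path the bonds change in one stage.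

Now H2, which has to pass from O2 to O10. At 99% of the stretch of the path in which the bonds change, the electronic energy at B3LYP-D3(BJ)/def2-SVP in the gas phase is 28.3 kcal/mol below the complex of the two partners, with C6-O2 at 1.66 Å (bond order 0.77), C3-O2 at 1.48 Å (0.89), H2-O10 at 1.03 Å (0.68), O2-H2 at 1.61 Å (0.16), O2-O4 at 2.34 Å (0.02). The path goes on beyond the point at 99% of that stretch: the energy there is still 25.3 kcal/mol above the minimum at the product end of the path. The whole step has a -53.6 kcal/mol reaction energy at B3LYP-D3(BJ)/def2-SVP in the gas phase, in electronic energy, between the minima at the two ends of the path.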